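`C/[N:2]=[N+:9](\C)[N-:7]C(=O)C(F)(F)F.[CH:6]#[CH:4]`

As drawn, the two dipoles differ in one group only. Each is a chain of three nitrogens, N2, N9 and N7, with a methyl group on N2 and a methyl group on N9. The formal positive charge stands on N9 and the formal negative charge on N7. The partner in both reactions is acetylene, with its carbons C6 and C4. The group that varies sits directly on N7, an atom that gains a bond: a trifluoroacetyl group in `C/N=[N+](\C)[N-]C(=O)C(F)(F)F` and a 3,5-difluorophenyl group in `C/N=[N+](\C)[N-]c1cc(F)cc(F)c1`. With its labels, the trifluoroacetyl member is written `C/[N:2]=[N+:9](\C)[N-:7]C(=O)C(F)(F)F.[CH:6]#[CH:4]>>C[N:2]1[N:9](C)[N:7](C(=O)C(F)(F)F)[CH:4]=[CH:6]1`. Two bonds form, N2-C6 and N7-C4. N2-N9 drops to a single bond, C6-C4 drops to a double bond, and the product holds a ring of five atoms.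

From the structures alone, the forecaster reasoned that the filled orbital of the dipole would donate into the empty orbital of the alkyne. It reasoned that anything lowering that orbital or locking electron density away from N7 would slow the reaction. The forecaster expected the trifluoroacetyl group to do both strongly. It reasoned that the carbonyl would pull the negative charge on N7 toward the oxygen. The forecaster expected this stabilisation of the dipole to be largely lost as N7 forms its bond to C4. The 3,5-difluorophenyl group was thought to withdraw mainly by induction. The forecaster expected that group to leave N7 more nucleophilic. The forecaster concluded that the 3,5-difluorophenyl member would have the lower barrier, and that the trifluoroacetyl member would lie above it by a clear gap.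

Barriers are counted from the separated molecules; unless something else is named they are given in electronic energy, in the gas phase, at ωB97M-V/def2-TZVP//B3LYP-D3(BJ)/def2-SVP. The blind forecast that the 3,5-difluorophenyl member would have the lower barrier does not hold: the barrier in electronic energy above the separated molecules at ωB97M-V/def2-TZVP//B3LYP-D3(BJ)/def2-SVP in the gas phase for the 3,5-difluorophenyl member, 15.7 kcal/mol, is higher than that for the trifluoroacetyl member, 12.3 kcal/mol. As for the size of the separation, the blind forecast of 4.0 kcal/mol for the gap by which the 3,5-difluorophenyl member would lie below the other, both barriers taken in electronic energy above the separated molecules at ωB97M-V/def2-TZVP//B3LYP-D3(BJ)/def2-SVP in the gas phase, came out 7.4 kcal/mol too large. In the calculation, the barrier in electronic energy above the separated molecules at ωB97M-V/def2-TZVP//B3LYP-D3(BJ)/def2-SVP in the gas phase of the 3,5-difluorophenyl member lies 3.4 kcal/mol above that of the trifluoroacetyl member.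

The varied group stands on N7. The bond to look at next is N7-C4. For this bond, N7-C4 at the transition state of the trifluoroacetyl member, 2.19 Å, is shorter than that bond at the transition state of the 3,5-difluorophenyl member, 2.25 Å. N2-C6 lies at the other end of the dipole, on the atom that bears a methyl group. For the new bond at N2, N2-C6 at the transition state of the trifluoroacetyl member, 2.09 Å, is longer than that bond at the transition state of the 3,5-difluorophenyl member, 2.04 Å. Within each member the two forming bonds can also be set side by side. N7-C4 at the transition state of the trifluoroacetyl member, 2.19 Å, is longer than N2-C6, 2.09 Å, while N2-C6 at the transition state of the 3,5-difluorophenyl member, 2.04 Å, is shorter than N7-C4, 2.25 Å.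

By bond order is meant the Wiberg bond order in the IAO basis, at B3LYP-D3(BJ)/def2-SVP. At the transition state of the trifluoroacetyl member, N2-C6 and N7-C4 are about equally far along. The two members are about the same in the mean share of their change in bond order that the two forming bonds have made and the synchronicity, all at the transition state. On the position along the path, the transition state is early in both members. At the end of the step stands the ring, and there the reaction energy in electronic energy between the separate, relaxed molecules of the two sides at ωB97M-V/def2-TZVP//B3LYP-D3(BJ)/def2-SVP in the gas phase for the trifluoroacetyl member, -61.0 kcal/mol, is lower than that for the 3,5-difluorophenyl member, -58.1 kcal/mol. Set beside those figures, the barrier in electronic energy above the separated molecules at B3LYP-D3(BJ)/def2-SVP in the gas phase for the 3,5-difluorophenyl member, 12.5 kcal/mol, is higher than that for the trifluoroacetyl member, 6.5 kcal/mol.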